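How far apart do the barriers of `[C-:9]#[O+:3].[H]/N=[C:8](\C(=O)O)[NH:6]O>>[H]/N=[C:8](\C(=O)O)[C:9](=[O:3])[NH:6]O` lie in two kinds of calculation on one set of geometries, and what do I allow for on a next step of its class?

Start with the bonds: C9-C8 and N6-C9 have to be made, and N6-C8 has to be broken. The steps classed with this one are steps that start from two molecules, taken from a public data set and computed anew; they share one pattern of bonds with it: a carbon-carbon bond forms, a carbon-nitrogen bond forms, a carbon-nitrogen bond breaks and a carbon-oxygen triple bond becomes a double bond. The class takes in which changing bonds share an atom and leaves out all else in a structure; in size the members go up to 10 non-hydrogen atoms.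

Now look at the two molecules. One is carbon monoxide, with C9 and O3 joined by a triple bond; as drawn, C9 carries the formal negative charge and O3 the formal positive one. The other is an open-chain molecule built around C8. That carbon carries three groups: a carboxylic acid group, an imine nitrogen with one hydrogen on it, and N6. N6 in turn carries one hydrogen and a hydroxyl group. The carbon of carbon monoxide enters between C8 and N6, and it takes up a bond to each of them. At the saddle point, three of the four labelled atoms form a ring, and the other labelled atom lies outside it. In the product, C9 is a carbonyl carbon bonded to C8 and N6, C9-O3 is a double bond, and both formal charges are gone. The nitrogen with the hydroxyl group now stands on that carbonyl group.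

Counted from the separated molecules: electronic energies, gas phase, geometries from B3LYP-D3(BJ)/def2-SVP throughout. +9.1 kcal/mol: by so much this step's barrier moves from B3LYP-D3(BJ)/def2-SVP, 59.8 kcal/mol, to ωB97M-V/def2-TZVP, 68.9 kcal/mol. Over 68 steps of the class, computed alike, that change has a median of +8.7 kcal/mol; its middle eight tenths run from +6.4 kcal/mol to +11.5 kcal/mol: this step lies inside that span. What carries over to a next step computed alike is the barrier at B3LYP-D3(BJ)/def2-SVP plus the class's median, with an allowance of 2.8 kcal/mol, as an estimate of the barrier at ωB97M-V/def2-TZVP: eight of ten or more of the counted steps lay inside. With nothing added this step's barriers at B3LYP-D3(BJ)/def2-SVP and at ωB97M-V/def2-TZVP lie 9.1 kcal/mol apart; the sum with the median, 68.5 kcal/mol, is 0.4 kcal/mol off, within the allowance. This step is one of the 68 steps counted.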